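I start with what the forecaster could see: the two structures, the bonds that change, the level and the medium. It could see no number of the calculation.

I begin from the same drawing. The reaction as drawn is `CC[C:6]#[N+:2][O-:4].C/[CH:8]=[CH:7]/Br>>CC[C:6]1=[N:2][O:4][C@H:8](C)[C@H:7]1Br`. As drawn, from left to right, this step is a 1,3-dipolar cycloaddition of a nitrile oxide to an alkene. Partner A is `CC[C:6]#[N+:2][O-:4]`, which bears N2, O4 and C6, and partner B is `C/[CH:8]=[CH:7]/Br`, which bears C7 and C8.

Now I read the atoms. N2 stands between C6 and O4, with a formal plus charge on N2 and a formal minus charge on O4. C6 bears the ethyl group. C7 bears the bromine and C8 bears the methyl group. C6-C7 forms and O4-C8 forms, so a ring of five atoms closes through C6, N2, O4, C8 and C7. In that ring C7-C8 drops to a single bond and C6-N2 drops from a triple to a double bond. The drawing settles that much.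

Now the forecaster's reasoning. The forecaster reasoned that the bromine on C7 should lower the empty orbital of partner B and concentrate it on C7. The forecaster thought the carbon-carbon contact was the stronger and more covalent one. It inferred that C6-C7 should be the tighter of the two forming bonds. It expected the methyl group on C8 to push O4-C8 out to a longer distance.

On to the barrier. The forecaster judged the ethyl group on C6 small and electronically mild. It assumed that a second substituent on the alkene would cost a little reactivity. It expected the bromine to add only a small activation. It concluded on one figure for the barrier.

One question remains, the look of the transition state. The forecaster reasoned that both forming bonds would still be long there. It expected both partners to be bent only a little. It concluded that the transition state would be early.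

I turn to the calculation and begin with the path. The path runs in one stage. The saddle point carries a single imaginary frequency of 460i cm-1.

I take the carbon-carbon bond now. The optimised structure has C6-C7 measuring 2.18 Å at the transition state. The forecast of 2.20 Å for C6-C7 turned out 0.02 Å too long, which counts as a hit.

Now the carbon-oxygen bond. The same structure has O4-C8 measuring 2.29 Å. The forecast of 2.40 Å for O4-C8 turned out 0.11 Å too long, which counts as a hit.

The finished ring has C6-C7 measuring 1.50 Å at the product end of the path and O4-C8 measuring 1.45 Å.

I look at the motion over the saddle. C6-C7 makes up 70% of the stretching of the two forming bonds in the imaginary mode, and O4-C8 makes up 30% of the stretching of the two forming bonds in the imaginary mode.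

Now the bonding. The bond orders are of Wiberg's kind, in the IAO basis and the charges are IAO charges, at B3LYP-D3(BJ)/def2-SVP. The two new contacts show a bond order of 0.31 for C6-C7 at the transition state and a bond order of 0.23 for O4-C8. The bonds inside the partners stand at a bond order of 2.11 for C6-N2, a bond order of 1.61 for C7-C8 and a bond order of 1.38 for N2-O4. I put these on a scale from reactants to product. C6-C7 has made 31% of its change in bond order, and O4-C8 has made 25% of its change in bond order. The two forming bonds have made 28% of their change in bond order on average, with a synchronicity of 0.91 at the transition state. The blind forecast that the transition state would be early holds: the transition state is early.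

Energies now. The setting, unless another is named: electronic energy, ωB97M-V/def2-TZVP//B3LYP-D3(BJ)/def2-SVP, the gas phase, with a barrier measured from the separated molecules.

I settle the orbitals and then the overall balance of the step. The gap from the HOMO of partner A to the LUMO of partner B at B3LYP-D3(BJ)/def2-SVP, 6.7 eV, is smaller than the gap from the HOMO of partner B to the LUMO of partner A at B3LYP-D3(BJ)/def2-SVP, 7.2 eV. Over the whole step the calculation has a reaction energy of -50.7 kcal/mol at ωB97M-V/def2-TZVP//B3LYP-D3(BJ)/def2-SVP in the gas phase, in electronic energy, between the separate, relaxed molecules of the two sides.

What do the two partners pay to reach the saddle point? The electronic distortion energy of partner A at B3LYP-D3(BJ)/def2-SVP in the gas phase, 19.2 kcal/mol, is larger than that of partner B, 6.2 kcal/mol. Against that stands an electronic interaction energy of -16.0 kcal/mol between the two distorted partners at the transition state at B3LYP-D3(BJ)/def2-SVP in the gas phase. The 19.2 kcal/mol of electronic energy to distort partner A, the 6.2 kcal/mol of electronic energy to distort partner B and the electronic interaction energy of -16.0 kcal/mol between them add up to the barrier of 9.4 kcal/mol in electronic energy above the separated molecules at B3LYP-D3(BJ)/def2-SVP in the gas phase.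

One number is left. The climb comes out as a 13.9 kcal/mol barrier at ωB97M-V/def2-TZVP//B3LYP-D3(BJ)/def2-SVP in the gas phase, in electronic energy, above the separated molecules. The blind forecast of 14.0 kcal/mol for the barrier in electronic energy above the separated molecules at ωB97M-V/def2-TZVP//B3LYP-D3(BJ)/def2-SVP in the gas phase turned out 0.1 kcal/mol too high, which counts as a hit.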